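`Cl/[CH:6]=[CH:5]/[CH:1]=[CH2:9].Fc1cc(F)cc(C[CH:7]=[O:3])c1`

We begin with the ring of six reacting atoms at the saddle point, C6, C5, C1, C9, O3 and C7, the ring in which the bonds change, and we write the whole step on the board: `Cl/[CH:6]=[CH:5]/[CH:1]=[CH2:9].Fc1cc(F)cc(C[CH:7]=[O:3])c1>>Fc1cc(F)cc(C[C@H:7]2[C@H:6](Cl)[CH:5]=[CH:1][CH2:9][O:3]2)c1`.

As drawn, from left to right, this step is a hetero-Diels-Alder reaction of a diene with a heterodienophile.

Let us read the two partners atom by atom. The diene `[CH2:9]=[CH:1]/[CH:5]=[CH:6]/Cl` runs C6, C5, C1, C9, with chlorine on C6 and a bare methylene end at C9. The heterodienophile `[O:3]=[CH:7]Cc1cc(F)cc(F)c1` brings C7 and O3, and C7 carries a methylene arm to a benzene ring with two fluorine atoms. Two new bonds have to appear: C6-C7 forms and C9-O3 forms. C7-O3 drops to a single bond. C6-C5 and C1-C9 each drop to a single bond, and C5-C1 rises to a double bond. Chlorine stays on C6 in the product `Fc1cc(F)cc(C[C@@H]2OCC=C[C@H]2Cl)c1`.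

The saddle point and the minima on both sides are optimised at B3LYP-D3(BJ)/def2-SVP, and every other level we use is a single point on those geometries. How high is the barrier at the geometry's own level? What does each of the other levels give for this one saddle point? And how far apart do the numbers lie?

For the start, here the level is B3LYP-D3(BJ)/def2-SVP in the gas phase, energies are told in electronic energy and a barrier is measured from the separated molecules, save where something else is named. Our reference on the board is a 16.8 kcal/mol barrier at B3LYP-D3(BJ)/def2-SVP in the gas phase, in electronic energy, above the separated molecules.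

We now take the other levels one functional after another. The opening single point gives a 23.7 kcal/mol barrier at M06-2X/def2-TZVP//B3LYP-D3(BJ)/def2-SVP in the gas phase, in electronic energy, above the separated molecules. Next to it we write a 23.6 kcal/mol barrier at ωB97M-V/def2-TZVP//B3LYP-D3(BJ)/def2-SVP in the gas phase, in electronic energy, above the separated molecules.

Now comes one functional with three basis sets. We open that series with a 21.1 kcal/mol barrier at ωB97X-D/def2-SVP//B3LYP-D3(BJ)/def2-SVP in the gas phase, in electronic energy, above the separated molecules. Then we note a 23.2 kcal/mol barrier at ωB97X-D/6-311+G(d,p)//B3LYP-D3(BJ)/def2-SVP in the gas phase, in electronic energy, above the separated molecules. The series closes with a 25.7 kcal/mol barrier at ωB97X-D/def2-TZVP//B3LYP-D3(BJ)/def2-SVP in the gas phase, in electronic energy, above the separated molecules.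

Now the two ends of the path, in the same order of levels. We start from a reaction energy of -30.5 kcal/mol at B3LYP-D3(BJ)/def2-SVP in the gas phase, in electronic energy, between the separate, relaxed molecules of the two sides. Beside it goes a reaction energy of -30.7 kcal/mol at M06-2X/def2-TZVP//B3LYP-D3(BJ)/def2-SVP in the gas phase, in electronic energy, between the separate, relaxed molecules of the two sides. The next entry is a reaction energy of -30.9 kcal/mol at ωB97M-V/def2-TZVP//B3LYP-D3(BJ)/def2-SVP in the gas phase, in electronic energy, between the separate, relaxed molecules of the two sides. The series of basis sets opens with a reaction energy of -35.3 kcal/mol at ωB97X-D/def2-SVP//B3LYP-D3(BJ)/def2-SVP in the gas phase, in electronic energy, between the separate, relaxed molecules of the two sides. After that we have a reaction energy of -30.7 kcal/mol at ωB97X-D/6-311+G(d,p)//B3LYP-D3(BJ)/def2-SVP in the gas phase, in electronic energy, between the separate, relaxed molecules of the two sides. Closing the column, we write a reaction energy of -28.4 kcal/mol at ωB97X-D/def2-TZVP//B3LYP-D3(BJ)/def2-SVP in the gas phase, in electronic energy, between the separate, relaxed molecules of the two sides.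

Back to the barrier, then: how far does each level lie from the geometry's own? We keep the order of the board. Taking the functionals again, with B3LYP-D3(BJ)/def2-SVP as the reference, M06-2X/def2-TZVP//B3LYP-D3(BJ)/def2-SVP gives a barrier, counted from the separated molecules, that is 6.9 kcal/mol higher, in electronic energy in the gas phase. Likewise, with B3LYP-D3(BJ)/def2-SVP as the reference, ωB97M-V/def2-TZVP//B3LYP-D3(BJ)/def2-SVP gives a barrier, counted from the separated molecules, that is 6.8 kcal/mol higher, in electronic energy in the gas phase. Opening the series of basis sets, with B3LYP-D3(BJ)/def2-SVP as the reference, ωB97X-D/def2-SVP//B3LYP-D3(BJ)/def2-SVP gives a barrier, counted from the separated molecules, that is 4.3 kcal/mol higher, in electronic energy in the gas phase. Continuing along it, with B3LYP-D3(BJ)/def2-SVP as the reference, ωB97X-D/6-311+G(d,p)//B3LYP-D3(BJ)/def2-SVP gives a barrier, counted from the separated molecules, that is 6.4 kcal/mol higher, in electronic energy in the gas phase. And at the end of the series, with B3LYP-D3(BJ)/def2-SVP as the reference, ωB97X-D/def2-TZVP//B3LYP-D3(BJ)/def2-SVP gives a barrier, counted from the separated molecules, that is 8.9 kcal/mol higher, in electronic energy in the gas phase.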